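Notes to self: one reaction, two ways to close it. Start with what the drawings give. `COC/[CH:6]=[S+:2]/[O-:3]` has a methoxymethyl group on C6, then S2 with a formal plus charge, then O3 with a formal minus charge. C6 also keeps one hydrogen, and S2 and O3 carry nothing else. `C[C:1]#[C:9]c1ccoc1` is an alkyne with two unlike ends: C1 bears a methyl group and C9 bears a furan ring.

C6 and O3 are the two ends that can reach the alkyne, and the alkyne offers two carbons. That makes two pairings. Path 1 is `COC/[CH:6]=[S+:2]/[O-:3].C[C:1]#[C:9]c1ccoc1>>COC[C@H:6]1[S:2][O:3][C:9](c2ccoc2)=[C:1]1C`. Here C6-C1 and O3-C9 form. Path 2 is `COC/[CH:6]=[S+:2]/[O-:3].C[C:1]#[C:9]c1ccoc1>>COC[C@H:6]1[S:2][O:3][C:1](C)=[C:9]1c1ccoc1`. Here C6-C9 and O3-C1 form. Two bonds form on each path, and on each path C6-S2 drops to a single bond and C1-C9 drops from a triple to a double bond. Each product is a five-membered ring of C6, S2, O3 and the two alkyne carbons. The products differ in where the substituents land: path 1 puts the furan ring on the carbon joined to O3 and the methyl group on the carbon joined to C6, and path 2 swaps them.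

The forecaster reasoned that C6 would lead the bond formation and that O3 would lag. It reasoned that the alkyne carbon attacked at the start should be the one that leaves the developing electron deficiency on a carbon able to spread it. The furan ring on C9 should spread such partial charge over its pi system, and the methyl group on C1 should offer only weak help. The forecaster thought that C6-C1 would then be the leading bond, with C9 left to wait for O3. The forecaster argued that the furan ring would be conjugated with the new double bond in the product of path 1, and that this conjugation would already be felt at the transition state. Path 2 was thought to reverse all of this, which was a mistake as regards the conjugation: the furan ring is conjugated with the new double bond in both products. The forecaster expected that path 1 would have the lower barrier, and it guessed a figure for the gap.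

Barriers are counted from the separated molecules; unless something else is named they are given in electronic energy, in the gas phase, at ωB97M-V/def2-TZVP//B3LYP-D3(BJ)/def2-SVP. The blind forecast that path 1 would have the lower barrier does not hold: the barrier in electronic energy above the separated molecules at ωB97M-V/def2-TZVP//B3LYP-D3(BJ)/def2-SVP in the gas phase on path 2, 21.2 kcal/mol, is lower than that on path 1, 23.3 kcal/mol. On the size of the gap, the blind forecast of 2.5 kcal/mol for the gap by which path 1 would lie below the other, both barriers taken in electronic energy above the separated molecules at ωB97M-V/def2-TZVP//B3LYP-D3(BJ)/def2-SVP in the gas phase, came out 4.6 kcal/mol too large.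

Now into the transition states, where the reacting atoms form a ring of five atoms on each path. Bond orders are Wiberg bond orders in the IAO basis and charges are IAO charges, at B3LYP-D3(BJ)/def2-SVP. Each new bond needs a look, path by path. C6-C1 stands at 38% of its change in bond order at the transition state of path 1, and O3-C9 stands at 22% of its change in bond order. Same question on the other path, for its own pair of new bonds. C6-C9 stands at 31% of its change in bond order at the transition state of path 2, and O3-C1 stands at 29% of its change in bond order. C6-C9 and O3-C1 are about equally far along at the transition state of path 2. Then the position of each saddle point along its path. The transition state is early in both paths.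

Back to the two barriers, side by side. Path 2 is favoured over path 1, of the paths computed. The barrier in electronic energy above the separated molecules at ωB97M-V/def2-TZVP//B3LYP-D3(BJ)/def2-SVP in the gas phase of path 2 lies 2.1 kcal/mol below that of path 1.

What differs between the two saddle points? Next come the charges, atom by atom. At the carbon end of the sulfur compound, the charge on C6 at the transition state of path 1, -0.30 e, and that at the transition state of path 2, -0.29 e, are about the same. At its oxygen end, the charge on O3 at the transition state of path 2, -0.70 e, is more positive than that at the transition state of path 1, -0.74 e. Then the two alkyne carbons, path by path. Path 1 has C1 with a charge of -0.07 e at the transition state of path 1 and C9 with a charge of 0.02 e. Path 2 has C9 with a charge of -0.11 e at the transition state of path 2 and C1 with a charge of 0.08 e.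

Then the two ring products. For these, the reaction energy in electronic energy between the separate, relaxed molecules of the two sides at ωB97M-V/def2-TZVP//B3LYP-D3(BJ)/def2-SVP in the gas phase on path 2, -52.8 kcal/mol, is lower than that on path 1, -50.5 kcal/mol.

One more pair for my own reference, from the level used for the geometries. Path 1 has a barrier of 12.0 kcal/mol in electronic energy above the separated molecules at B3LYP-D3(BJ)/def2-SVP in the gas phase on path 1. Path 2 has a barrier of 11.0 kcal/mol in electronic energy above the separated molecules at B3LYP-D3(BJ)/def2-SVP in the gas phase on path 2.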